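The question is which bonds change in `CC(C)[C:8]1=[CH:3][C:4](=O)[C@H:9]1C>>CC(C)/[C:8]([CH:3]=[C:4]=O)=[CH:9]/C`, and how the barrier of this step stands in its class. On the left, an isopropyl group sits on C8, a methyl group and a hydrogen on the stereocentre C9, a single hydrogen on C3, and the carbonyl oxygen on C4. The step drawn here, read from left to right, is an electrocyclic ring opening of a cyclobutenone to a vinylketene. The reactant is a four-membered ring running C3, C4, C9, C8, with its carbon-carbon double bond between C8 and C3. C4-C9 breaks, and the ring opens. C3-C8 drops to a single bond. C8-C9 rises to a double bond. C4-C3 rises to a double bond. The product is an open-chain ketene, with C4 doubly bonded to both C3 and oxygen, and C3 attached to the alkene carbon C8. C3 and the methyl group on C9 are drawn cis across C8-C9. Nothing was optimised in a solvent model: the gas-phase geometries are kept, and the energy in such a model is computed on them as they are; barriers are heights above the reactant at its lowest located minimum; all barriers rest on electronic energies from B3LYP-D3(BJ)/def2-SVP. This step's barrier is 29.9 kcal/mol in the gas phase and 31.9 kcal/mol in a conductor-like polarizable continuum model of acetonitrile: a change of +2.0 kcal/mol. Among the steps counted for the class, 919 in all, this change of medium moves the barrier by +1.4 kcal/mol in the median; +0.4 kcal/mol to +2.1 kcal/mol covers eight of ten steps; this step is one of the counted; it lies within that span. As for a further step of this class, the class's rule gives that step's barrier in the conductor-like model of acetonitrile as the one in the gas phase plus 1.4 kcal/mol, the margin being 1.0 kcal/mol (so far does the span reach from its median); the margin speaks of the shift alone and leaves open whether the continuum model is right; at 1.0 kcal/mol the margin is over half of the median's 1.4 kcal/mol: the rule says which way the barrier shifts rather than how far. On the present step 29.9 kcal/mol plus 1.4 kcal/mol comes out at 31.3 kcal/mol; in the conductor-like model of acetonitrile the calculation finds 31.9 kcal/mol, so that 0.6 kcal/mol lies between the two, inside the margin; the barrier in the gas phase, left as it is, lies 2.0 kcal/mol from the value computed in the conductor-like model of acetonitrile.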